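A: The forecaster saw the structures, the bonds that change, the level and the medium, and it saw no number of the calculation. Here is the step as it was drawn: `C[C@H:4]([O:8][CH:6]=[CH2:9])[C:7]#[C:1]c1ccccc1F>>C[CH:4]=[C:7]=[C:1](c1ccccc1F)[CH2:9][CH:6]=[O:8]`.

B: What can anyone read off that drawing?

A: On the left, C4 carries a methyl group and O8, and it is joined to the alkyne carbon C7. O8 carries the vinyl group of C6 and C9. The other alkyne carbon, C1, carries the fluorophenyl ring. C9-C1 forms and O8-C4 breaks. C6-O8 rises to a double bond, C9-C6 drops to a single bond, C7-C1 drops to a double bond, and C4-C7 rises to a double bond. On the right stand an allene and an aldehyde group.

B: Name the step.

A: The step drawn here, read from left to right, is a propargyl Claisen-type [3,3]-sigmatropic rearrangement to an allene. In the computed transition state, the group on the carbon losing its bond to oxygen is pseudo-axial: seen along the breaking bond, it lies nearer than that carbon's hydrogen to the carbon beyond the oxygen; the pseudo-equatorial arrangement was not computed, so this barrier is that of the pseudo-axial arrangement alone and is not shown to be the reaction's lowest.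

B: What did the forecaster make of the height of the barrier?

A: The forecaster reasoned that the linear alkyne must bend and a cumulated system must be created, and that both would cost heat. The forecaster thought the methyl on C4 would weaken the carbon-oxygen bond by stabilizing carbocation-like character at C4. It expected the fluorophenyl group to spread charge and radical-like character from C1 onto the ring. Both groups should ease the step relative to the bare parent.

B: And the look of the transition state?

A: The forecaster judged that the strong driving force would pull the transition state toward the reactant side. It expected both partial bonds to be substantially formed and broken, and it concluded that the transition state would be central.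

B: What about the two lengths?

A: The forecaster pictured the forming C9-C1 as long and loose. It expected the breaking O8-C4 to sit at a shorter distance because that bond starts shorter and is more polar. The methyl on C4 should let that bond stretch a little more.

B: Now the calculation. How high is the climb?

A: What follows is enthalpy at ωB97M-V/def2-TZVP on geometries from B3LYP-D3(BJ)/def2-SVP in the gas phase wherever nothing else is named, with each barrier counted from the reactant at its lowest located minimum. The calculation gives a barrier of 31.8 kcal/mol in enthalpy above the reactant at its lowest located minimum at ωB97M-V/def2-TZVP//B3LYP-D3(BJ)/def2-SVP in the gas phase. The blind forecast of 26.0 kcal/mol for the barrier in enthalpy above the reactant at its lowest located minimum at ωB97M-V/def2-TZVP//B3LYP-D3(BJ)/def2-SVP in the gas phase came out 5.8 kcal/mol too low.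

B: And the balance between the two ends of the step?

A: Its balance is a reaction energy of -18.1 kcal/mol in enthalpy between the separate, relaxed molecules of the two sides at ωB97M-V/def2-TZVP//B3LYP-D3(BJ)/def2-SVP in the gas phase.

B: Take the new carbon-carbon bond.

A: The path ends with C9-C1 at 1.53 Å at the product end of the path, and the saddle point has C9-C1 at 2.30 Å at the transition state. The forecast of 2.20 Å for C9-C1 came out 0.10 Å too short, which counts as a hit.

B: And the bond to oxygen?

A: The path opens with O8-C4 at 1.43 Å at the reactant end of the path, and the optimised saddle point has O8-C4 at 1.90 Å at the transition state. The forecast of 1.95 Å for O8-C4 came out 0.05 Å too long, which counts as a hit. By bond order is meant the Wiberg bond order in the IAO basis, by charge the IAO charge, at B3LYP-D3(BJ)/def2-SVP.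

B: How far along are the two bonds that form and break?

A: The saddle point carries a C9-C1 bond order of 0.28 at the transition state and an O8-C4 bond order of 0.43. C9-C1 stands at 29% of its change in bond order, and O8-C4 stands at 54% of its change in bond order. At the transition state, C9-C1 is less advanced than O8-C4. The same structure has a synchronicity of 0.70 at the transition state.

B: And the rest of the ring of six atoms?

A: Around it stand a C6-O8 bond order of 1.38 at the transition state, a C4-C7 bond order of 1.37 and a C9-C6 bond order of 1.53. The alkyne carbons show a C7-C1 bond order of 2.36.

B: Where does that leave the saddle point on the path?

A: The path runs in one stage. The two forming and breaking bonds have made 41% of their change in bond order on average at the transition state. The blind forecast that the transition state would be central holds: this is a central transition state.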